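A: In `CC(C)[C@H:3]1[CH2:8][C:1](C(F)(F)F)=[N:4]1>>CC(C)/[CH:3]=[N:4]/[C:1](C(F)(F)F)=[CH2:8]` an isopropyl group sits on C3, a trifluoromethyl group sits on C1, and C8 is a methylene joining those two carbons. N4 is bonded to C3 and double-bonded to C1. The reactant is a four-membered ring.

B: And the product side?

A: The ring is gone. C3 still carries the isopropyl group, C1 still carries the trifluoromethyl group, N4 links those two carbons, and C8 is now a methylene end.

B: Then what has to change?

A: C8-C3 breaks. C8-C1 rises to a double bond, N4-C3 rises to a double bond, and C1-N4 drops to a single bond.

A: As drawn, from left to right, this step is a four-electron ring opening of a 1-azetine.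

B: Does anything stop on the way, or is there a single passage from ring to chain?

A: The path runs in one stage.

B: How stretched is the breaking bond at the saddle point?

A: The optimised structures have C8-C3 at 1.57 Å at the reactant end of the path and C8-C3 at 2.11 Å at the transition state.

B: Where does that place the transition state between the two ends?

A: The charges are IAO charges and the bond orders are of Wiberg's kind, in the IAO basis, at B3LYP-D3(BJ)/def2-SVP. C8-C3 stands at 44% of its change in bond order at the transition state. This is a central transition state.

B: What do the individual bonds look like there?

A: The breaking bond appears as C8-C3 with a bond order of 0.57 at the transition state. Its three neighbours in the ring appear as C8-C1 with a bond order of 1.32, N4-C3 with a bond order of 1.31 and C1-N4 with a bond order of 1.57.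

B: Does either end of the breaking bond take up charge as it stretches?

A: At the methylene the calculation has C8 with a charge of -0.30 e at the reactant end of the path and C8 with a charge of -0.36 e at the transition state. At the other end it has C3 with a charge of 0.02 e at the reactant end of the path and C3 with a charge of 0.07 e at the transition state.

B: How high is the climb, and how much does it depend on the functional?

A: Here the level is PBE0-D3(BJ)/def2-SVP//B3LYP-D3(BJ)/def2-SVP in the gas phase, energies are told in electronic energy and a barrier is measured from the reactant at its lowest located minimum, save where something else is named. The barrier in electronic energy above the reactant at its lowest located minimum in the gas phase, always with the saddle point and the minima on both sides as optimised at B3LYP-D3(BJ)/def2-SVP, comes to 31.5 kcal/mol at B3LYP-D3(BJ)/def2-SVP, 32.1 kcal/mol at B3LYP-D3(BJ)/6-31G(d), 34.4 kcal/mol at ωB97M-V/def2-TZVP, 35.4 kcal/mol at ωB97X-D/def2-TZVP and 34.4 kcal/mol at PBE0-D3(BJ)/def2-SVP.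

B: What happens when a polar continuum surrounds the molecule?

A: For the polar case, at B3LYP-D3(BJ)/def2-SVP, in electronic energy, the SMD (solvation model based on density) continuum model of acetonitrile in place of the gas phase moves the barrier, counted from the reactant at its lowest located minimum, by 0.5 kcal/mol: the two values count as about the same.

B: And with toluene as the continuum?

A: Here, at B3LYP-D3(BJ)/def2-SVP, in electronic energy, the SMD (solvation model based on density) continuum model of toluene in place of the gas phase moves the barrier, counted from the reactant at its lowest located minimum, by 0.5 kcal/mol: the two values count as about the same.

B: Where does the step end?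

A: The open chain stands at a reaction energy of -3.9 kcal/mol at PBE0-D3(BJ)/def2-SVP//B3LYP-D3(BJ)/def2-SVP in the gas phase, in electronic energy, between the reactant and the product, each at its lowest located minimum.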